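`N/[CH:1]=[CH:4]\C[C:2](=O)[C:8](=O)O`

Which bonds have to be made and which broken among C1, C2, C4 and C8 in `N/[CH:1]=[CH:4]\C[C:2](=O)[C:8](=O)O>>N[CH:1]([C:8](=O)O)[CH:4]1C[C:2]1=O`? In this step two carbon-carbon bonds form, a carbon-carbon bond breaks and a carbon-carbon double bond becomes a single bond; the steps of its class, steps that start from one molecule, taken from a public data set and computed anew, all share this pattern of bonds between the same elements. The sorting looks at the changing bonds and at which of them share an atom, at nothing beyond in the molecule; the members hold up to 10 non-hydrogen atoms.

What does the reactant carry at these atoms? It is one open chain. C1 bears an amino group and a hydrogen, and a double bond joins it to C4. C4 bears a hydrogen and a methylene group, and that methylene group links it to the ketone carbon C2. C2 also bears C8, the carbon of the carboxylic acid group.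

What becomes of the carboxylic acid group? C8-C2 breaks and C8-C1 forms, which gives the group a new carbon: the one with the amino group.

What becomes of the ketone carbon? C2-C4 forms, and C1-C4 drops to a single bond. The methylene group already links C2 and C4, so the new bond closes a ring of three carbon atoms. This ring is what is new in the product: it holds the ketone carbon C2, and its atom C4 bears C1, now a carbon with both the amino group and the carboxylic acid group.

What do the reacting atoms make at the saddle point? C1, C4, C2 and C8 form a ring of four atoms there.

In this class one molecule passes through the saddle point; level, geometries and harmonic frequencies: B3LYP-D3(BJ)/def2-SVP, gas phase; both barriers count from the minimum at the reactant end of the path. At absolute zero the vibrations still hold energy, the zero-point energy; its change up to the saddle point corrects the electronic barrier. -2.4 kcal/mol: that is the correction of this step, whose barrier is 77.4 kcal/mol in electronic energy and 75.0 kcal/mol with zero-point energy. Among 257 steps of this class the correction runs from -3.1 kcal/mol to -1.3 kcal/mol in four cases of five, with -2.0 kcal/mol as its median; the step told here lies inside that range. On a further step of the class take 2.0 kcal/mol off the electronic barrier and keep a margin of 1.1 kcal/mol: that held in at least four of five counted steps. Checked on this step itself: 75.4 kcal/mol from the rule, 75.0 kcal/mol from the calculation, a distance of 0.4 kcal/mol, inside the margin.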